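The step is drawn as `C=[C:9]1C[N:8]=[CH:3][O:7]1>>C=[C:9]1C[N:8]1[CH:3]=[O:7]`. The steps classed with this one are steps that start from one molecule, taken from two public data sets and computed anew; they share one pattern of bonds with it: a carbon-nitrogen bond forms, a carbon-oxygen bond breaks, a carbon-oxygen single bond becomes a double bond and a carbon-nitrogen double bond becomes a single bond. In the steps of one class the same bonds change and the same ones share an atom; the members have at most 9 non-hydrogen atoms. Here C9-N8 has to be made and C9-O7 has to be broken, while C3-O7 rises to a double bond and C3-N8 drops to a single bond. Reactant and product are neutral isomers, so the step is a rearrangement within one molecule. The reactant is a five-membered ring of three carbons, one nitrogen and one oxygen. C9 is bound in the ring to O7 and to a methylene carbon, and it carries a double bond out of the ring to a terminal methylene group. The ring methylene carbon links C9 to N8, which places these two atoms on either side of a single ring atom. N8 has its double bond to C3 and bears no hydrogen. C3 carries one hydrogen and stands between N8 and O7, and O7 bridges C3 and C9. New in the product is a three-membered ring of C9, N8 and the methylene carbon. N8 now bears a formyl group made of C3, its hydrogen and O7. At the saddle point C9, N8, C3 and O7 form a ring of four atoms. Barriers from the minimum at the reactant end of the path, in electronic energy, in the gas phase, on geometries optimised at B3LYP-D3(BJ)/def2-SVP. From B3LYP-D3(BJ)/def2-SVP to ωB97M-V/def2-TZVP this step's barrier goes from 70.0 kcal/mol to 72.4 kcal/mol: by +2.4 kcal/mol. In its class, 50 steps computed alike, the same change comes to +1.5 kcal/mol in the median and to between +0.1 kcal/mol and +4.7 kcal/mol in eight of ten: this step lies inside that span. The class moves by +1.5 kcal/mol in the median, by less than its allowance; on a single step the median may help or not; what carries over to a next step computed alike is the barrier at B3LYP-D3(BJ)/def2-SVP plus the class's median, with an allowance of 3.2 kcal/mol, as an estimate of the barrier at ωB97M-V/def2-TZVP: of the steps counted, eight of ten or more bear that out. Left as it stands, this step's 70.0 kcal/mol at B3LYP-D3(BJ)/def2-SVP lies 2.4 kcal/mol from its barrier at ωB97M-V/def2-TZVP; the sum with the median, 71.5 kcal/mol, is 0.9 kcal/mol off, within the allowance. The 50 steps counted include this step.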